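The reactant is a methyl sulfoxide whose sulfur also carries a methylene group attached to a cyclopentane ring; the products are methanesulfenic acid and methylenecyclopentane.

`C[S@@:8](=[O:2])[CH2:7][CH:9]1CCCC1>>C[S:8][OH:2].C1CC[C:9](=[CH2:7])C1`

In the drawing H9-O2 forms, while H9-C9 and C7-S8 break. As to the far side of the step, at the product end of the path the product molecules lie side by side in one complex.

Bond by bond, the Wiberg order (IAO basis, at B3LYP-D3(BJ)/def2-SVP) at the reactant end of the path, then at the transition state, then at the product end: H9-O2 0.01, 0.40, 0.82; H9-C9 0.92, 0.47, 0.03; C7-S8 0.84, 0.41, 0.01; C9-C7 1.02, 1.36, 1.89. Besides these, S8-O2 drops from a double to a single bond in the drawing.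

A synchronicity of 1 would mean that the bonds that form or break (H9-O2, H9-C9 and C7-S8) have all gone through the same share of their change in bond order at the transition state; it is 0.99, and the bonds that only change their order are not counted in it.

Again reactant end, transition state, product end of the path: the named atoms' IAO charges, at B3LYP-D3(BJ)/def2-SVP, in e: H9 0.14, 0.23, 0.34; C9 -0.10, -0.14, 0.03; C7 -0.37, -0.26, -0.33; S8 1.02, 0.63, 0.32; O2 -0.88, -0.69, -0.64.

S8 is the sulfoxide sulfur, bonded in the reactant to the methyl group, to the oxygen and to the methylene carbon, and in the sulfenic acid to the methyl group and the oxygen only. In the calculation, on the way to the transition state S8 has become more negative by 0.39 e: the largest such shift among the named atoms. O2 is the sulfoxide oxygen, attached to sulfur alone in the reactant and bearing the hydrogen from the ring carbon in the sulfenic acid. For this atom the computed charges show a change of opposite sign: the largest shift toward positive charge among the named atoms on the way to the transition state is O2's: 0.19 e.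

By the transition state about half of the shift in charge on the named atoms has taken place.

For the departure of the sulfenic acid from the cyclopentylmethyl skeleton the calculation gives a barrier in electronic energy above the reactant at its lowest located minimum at ωB97M-V/def2-TZVP//B3LYP-D3(BJ)/def2-SVP in the gas phase that comes to 37.4 kcal/mol.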